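The groups at the reacting atoms can be read straight off the drawing, `C[CH:9]=[O:5].C=[CH:3][C:1](N)(O)[OH:2]>>C=[CH:3][CH:9](C)[OH:5].N[C:1](O)=[O:2]`. This step is classed by the bonds that change in it: a carbon-carbon bond forms, a hydrogen-oxygen bond forms, a carbon-carbon bond breaks, a hydrogen-oxygen bond breaks, a carbon-oxygen single bond becomes a double bond and a carbon-oxygen double bond becomes a single bond; the other members are steps that start from two molecules, taken from a public data set and computed anew, that share this pattern. The class takes in which changing bonds share an atom and leaves out all else in a structure; in size the members go up to 10 non-hydrogen atoms. On the left stands acetaldehyde, `C[CH:9]=[O:5]`, where C9 carries a methyl group and a hydrogen and is double-bonded to O5. Its partner, `C=[CH:3][C:1](N)(O)[OH:2]`, centres on C1, which bears four groups: an amino group, a plain hydroxyl group, a second hydroxyl group made up of O2 and H2, and a vinyl group joined through C3. C3 carries one hydrogen and a double bond to a terminal methylene. The vinyl group is what travels: C3-C1 breaks and C9-C3 forms. H2 changes oxygen in the same step: O2-H2 breaks and O5-H2 forms. C9-O5 drops to a single bond, and C1-O2 rises to a double bond. At the saddle point the reacting atoms C9, C3, C1, O2, H2 and O5 form a ring of six atoms. The products are an alcohol, `C=[CH:3][CH:9](C)[OH:5]`, whose C9 now bears the vinyl group and the hydroxyl group of O5 and the former H2, and carbamic acid, `N[C:1](=[O:2])O`, whose C1 now bears a carbonyl oxygen, O2. Geometries from B3LYP-D3(BJ)/def2-SVP; on them electronic energies in the gas phase, barriers from the separated molecules. Between M06-2X/def2-TZVP and ωB97M-V/def2-TZVP this step's barrier moves by +0.8 kcal/mol: from 44.1 kcal/mol to 44.9 kcal/mol. That move has a median of +1.4 kcal/mol in its class (119 steps computed alike) and runs from -0.2 kcal/mol to +2.2 kcal/mol in eight of ten: this step lies inside that span. A median move of +1.4 kcal/mol is less than the scatter around it: the allowance counts for more than the median; the barrier at ωB97M-V/def2-TZVP of a next step computed alike is estimated by its barrier at M06-2X/def2-TZVP with the class's median added, give or take 1.6 kcal/mol: the sum lay that near in eight of ten or more of the steps counted. This step's own barriers, 44.1 kcal/mol at M06-2X/def2-TZVP and 44.9 kcal/mol at ωB97M-V/def2-TZVP, differ by 0.8 kcal/mol; with the median added the sum reads 45.5 kcal/mol and misses by 0.6 kcal/mol: within the allowance. The 119 steps counted include this step.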